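`C[CH:2]=[N+:3]=[N-:7].C/[CH:6]=[CH:1]/C1CCC1`

Exam question: trace this step from the reactant end of its path to the product end, and say where the transition state lies and how the two new bonds change relative to each other.

The ring of atoms in which the bonds change is made up of five atoms, C2, N3, N7, C6 and C1, in the reaction `C[CH:2]=[N+:3]=[N-:7].C/[CH:6]=[CH:1]/C1CCC1>>C[C@H:2]1[N:3]=[N:7][C@H:6](C)[CH:1]1C1CCC1`. The step drawn here, read from left to right, is a 1,3-dipolar cycloaddition of a diazo compound to an alkene.

C2 bears a methyl group and one hydrogen and is joined to N3, which carries the formal positive charge. N7, at the end of the diazo unit, carries the formal negative charge. The alkene holds C6, which bears a methyl group, and C1, which bears the cyclobutyl group. That group is a four-membered carbon ring.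

Two bonds form: C2-C1 joins one end of the diazo unit to one alkene carbon, and N7-C6 joins the other end to the other alkene carbon. C2-N3 drops to a single bond. C1-C6 drops to a single bond as well. N3-N7 is drawn as a double bond on both sides. The product carries no formal charges, and its five-membered ring has methyl groups on C2 and C6 and the cyclobutyl group on C1.

Two conventions apply to the path. The bond orders are of Wiberg's kind, in the IAO basis. What follows is electronic energy at B3LYP-D3(BJ)/def2-SVP in the gas phase, with each barrier counted from the complex of the two partners, wherever nothing else is named.

The atoms to watch are C2 and C1 on one side of the ring, and N7 and C6 on the other. At 3% of the stretch of the path in which the bonds change, the electronic energy at B3LYP-D3(BJ)/def2-SVP in the gas phase is 10.3 kcal/mol above the complex of the two partners, with C2-C1 at 2.71 Å (bond order 0.06), N7-C6 at 2.61 Å (0.05).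

Where does the transition state lie? The transition state lies at 39% of the stretch of the path in which the bonds change. The calculation gives a barrier of 19.0 kcal/mol in electronic energy above the complex of the two partners at B3LYP-D3(BJ)/def2-SVP in the gas phase. Beside it stands a barrier of 21.4 kcal/mol in electronic energy above the complex of the two partners at ωB97M-V/def2-TZVP//B3LYP-D3(BJ)/def2-SVP in the gas phase.

How far have the two forming bonds come at the transition state? At the transition state the two forming bonds stand, on average, at 32% of their change in bond order; under 40% counts as early and over 60% as late, so it is early; the per cent of the stretch measures something else, the place on the way. Has one of C2-C1 and N7-C6 come further than the other at that point? At the transition state, C2-C1 and N7-C6 are about equally far along.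

Do C2-C1 and N7-C6 change together or one after the other? Along the path C2-C1 and N7-C6 change together. Along the path the bonds change in one stage. At what place on the stretch does each new bond pass the middle of its change? C2-C1 reaches half of its change at 50% of the stretch of the path in which the bonds change, and N7-C6 reaches half of its change at 53% of that stretch.

Then the bonds to look at are again C2-C1 and N7-C6. At 74% of the stretch of the path in which the bonds change, the electronic energy at B3LYP-D3(BJ)/def2-SVP in the gas phase is 2.5 kcal/mol above the complex of the two partners, with C2-C1 at 1.91 Å (bond order 0.79), N7-C6 at 1.90 Å (0.71).

The path goes on beyond the point at 74% of that stretch: the energy there is still 31.5 kcal/mol above the minimum at the product end of the path. The step has a reaction energy that comes to -29.0 kcal/mol in electronic energy between the minima at the two ends of the path at B3LYP-D3(BJ)/def2-SVP in the gas phase. B3LYP-D3(BJ)/def2-SVP puts this step's reaction energy too high: on the same geometries ωB97M-V/def2-TZVP gives -36.9 kcal/mol.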